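`C[CH:9]=[N+:6]=[N-:8].C[C:4](C1CCCC1)=[CH2:3]`

The reacting carbon C9 in `C[CH:9]=[N+:6]=[N-:8].C[C:4](C1CCCC1)=[CH2:3]>>C[C@@H:9]1[N:6]=[N:8][CH2:3][C@@:4]1(C)C1CCCC1` carries a methyl group and a hydrogen and is doubly bonded to N6, which bears the formal positive charge, while the terminal nitrogen N8 bears the formal negative charge. On the other molecule, C4 bears a methyl group and a cyclopentyl ring and is doubly bonded to C3, a methylene end with no substituent. As drawn, from left to right, this step is a 1,3-dipolar cycloaddition of a diazo compound to an alkene. Partner A is `C[CH:9]=[N+:6]=[N-:8]`, which bears N6, N8 and C9, and partner B is `[CH2:3]=[C:4](C)C1CCCC1`, which bears C3 and C4. Two bonds form, C9-C4 and N8-C3. C9-C4 joins the two substituted carbons, while N8-C3 joins the terminal nitrogen to the methylene end. C9-N6 drops to a single bond and C4-C3 drops to a single bond. The product is a five-membered ring with a nitrogen-nitrogen double bond, and in it C4 is bonded to four carbons.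

From these structures alone, the forecaster reasoned that C9 would approach C4 with the substituents of both centres in the way, and it expected C9-C4 to stay long at the transition state. N8 should meet no such resistance at the bare methylene carbon, and N8-C3 should be the shorter bond and further along in bond order. On the barrier, the forecaster judged that the diazo carbon would rather bond to C3, so it expected this path to pay for a poorer orbital match and for the approach of the substituted centres.

What does the geometry look like at the top of the path? The optimised structure there has 2.29 Å for C9-C4 and 2.25 Å for N8-C3 at the transition state. The forecast of 2.45 Å for C9-C4 is 0.16 Å longer than the calculated value. At the nitrogen end, the forecast of 2.15 Å for N8-C3 is 0.10 Å shorter than the calculated value and counts as a hit.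

Bond orders are Wiberg bond orders in the IAO basis, at B3LYP-D3(BJ)/def2-SVP. How far has each new bond come by this point? The calculation shows C9-C4 with a bond order of 0.33 at the transition state and N8-C3 with a bond order of 0.32. C9-C4 has made 35% of its change in bond order, and N8-C3 has made 32% of its change in bond order. The blind forecast that N8-C3 would be further along than C9-C4 at the transition state does not hold: C9-C4 and N8-C3 are about equally far along at the transition state. The same structure has C9-N6 with a bond order of 1.27 at the transition state, C4-C3 with a bond order of 1.55 and N6-N8 with a bond order of 2.26. The two forming bonds have made 34% of their change in bond order on average, and this is an early transition state. Along the path the bonds change in one stage.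

How high is the climb to this point? Energies are given in electronic energy at ωB97M-V/def2-TZVP//B3LYP-D3(BJ)/def2-SVP in the gas phase and a barrier is counted from the complex of the two partners, unless something else is named. The calculation puts the step at a 20.7 kcal/mol barrier at ωB97M-V/def2-TZVP//B3LYP-D3(BJ)/def2-SVP in the gas phase, in electronic energy, above the complex of the two partners. The blind forecast of 21.0 kcal/mol for the barrier in electronic energy above the complex of the two partners at ωB97M-V/def2-TZVP//B3LYP-D3(BJ)/def2-SVP in the gas phase lies 0.3 kcal/mol over the calculated value and counts as a hit.

What does it cost to bend each molecule into its shape at the top of the path? The electronic distortion energy of partner B at B3LYP-D3(BJ)/def2-SVP in the gas phase, 10.3 kcal/mol, is smaller than that of partner A, 19.5 kcal/mol. Against this cost stands an electronic interaction energy of -15.9 kcal/mol between the two distorted partners at the transition state at B3LYP-D3(BJ)/def2-SVP in the gas phase.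

Where does the step end? The ring at the close of the path has a C9-C4 distance of 1.57 Å at the product end of the path and an N8-C3 distance of 1.48 Å. For the whole step, the calculation arrives at a reaction energy of -35.2 kcal/mol at ωB97M-V/def2-TZVP//B3LYP-D3(BJ)/def2-SVP in the gas phase, in electronic energy, between the minima at the two ends of the path.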